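`N#Cc1ccc2n([C@@H]3CC[C@@H:9]([c:15]4[n:13][n:1][c:12](-[c:4]5ncnc[cH:10]5)[n:5]4-[c:3]4[c:11]([Cl:14])ccc[cH:7]4)[CH2:8]C3)c(=O)[nH]c2c1`

The ring atoms bordering the bond N5-C3 come first in `N#Cc1ccc2n([C@@H]3CC[C@@H:9]([c:15]4[n:13][n:1][c:12](-[c:4]5ncnc[cH:10]5)[n:5]4-[c:3]4[c:11]([Cl:14])ccc[cH:7]4)[CH2:8]C3)c(=O)[nH]c2c1`, where a triazole ring carries a chlorophenyl ring on N5. Around N5-C3, C15 bears a branched alkyl carbon, C12 bears an aryl ring, C11 bears a chlorine and C7 bears a hydrogen. Behind both energies and geometries stands OrbMol v2, which is a neural network potential. The branched carbon C9 belongs to a cyclohexane ring, and the far side of that ring holds a benzimidazolone unit with a nitrile on its benzene ring. The aryl ring on C12 is a pyrimidine, joined through C4, and N1 and N13 complete the triazole ring. The step is a biaryl-type turn through the plane. Every bond stays intact along the path, and the two ends share one drawing.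

The drawing leaves open how the motion runs. How far do the two rings stand from a common plane at each stage? Which atoms pass each other on the way through? How tight do those contacts become? Do the neighbouring bonds take part? What does the passage cost, and where does the final form lie against the start?

Take the shape first. The twist of one ring against the other is about 85° in the first minimum, 12° in the transition structure and about 70° in the second minimum. In the flat form C15 lines up with C7, and C12 with C11. At the saddle point the torsion C15-N5-C3-C11 comes to 180°. At the saddle point, where C15 meets C7, H9···H7 is down to 1.71 Å. Where C12 passes C11, the nearest approach is C4···Cl14 at 2.85 Å. C9-C15 turns as well on the way, and the torsion angle C8-C9-C15-N13 measures 1° in the transition state. A turn about C12-C4 comes with the motion. The potential imitates ωB97M-V/def2-TZVPD. The energies come next, read along the same path. Numbers mean gas-phase electronic energy, counted from the starting minimum. The path runs over a saddle point 32.7 kcal/mol above the start. The path was traced from a single initial conformer. Counted from the start, the final form is 5.5 kcal/mol higher. From the final form, the path leads back over a return barrier of 27.2 kcal/mol. Only this passage was computed, not the one that brings C15 past C11.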